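Question: for the fragmentation of `[H]/N=C(\[C-]=C)C(=C)[CH2+]` into `C=C=C=N` and `C=C=C`, how high is the barrier, how long is the breaking bond at the saddle point, and where on the path does the transition state lie?

On seeing the structures, the forecaster thought of a fragmentation in which two opposite formal charges cancel. As drawn, the reactant `[H]/[N:6]=[C:8](\[C-:9]=C)[C:1](=[CH2:7])[CH2+:4]` carries a negative formal charge on C9, next to the imine carbon C8, and a positive formal charge on C4, next to C1, which also bears the methylene group C7. The two parts of the molecule are joined through C8-C1 alone, and this is the bond that breaks. Both products are drawn as neutral cumulenes.

The forecaster reasoned that the negative charge would be spread over C9, C8 and N6, and that the positive charge would be spread over C4, C1 and C7. It pictured the lone pair on C9 pushing toward C8 while the electron pair of the breaking bond would fold onto the cationic side, so that both charges should vanish in one motion. To the forecaster, cancelling the charges should be a very strong driving force. The forecaster argued that nothing would resist the cleavage, since no ring would have to open, no atom would have to invert and no hydrogen would have to move. The only cost was expected to be the first stretch of the bond between the two parts, before the cumulene bonds could start to build up. From this the forecaster concluded that the barrier should be very small. It also reasoned that the transition state should come early, and that the breaking bond should be stretched only a little from its starting value.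

Now the calculation, beginning with the geometry. The optimised structures have C8-C1 measuring 1.49 Å at the reactant end of the path and C8-C1 measuring 1.83 Å at the transition state. On this distance, the forecast of 1.85 Å for C8-C1 is 0.02 Å longer than the calculated value and counts as a hit. The saddle point carries a single imaginary frequency of 567i cm-1, and the path runs in one stage.

The next question is how far the bonding has changed there. A word on definitions: the bond orders are of Wiberg's kind, in the IAO basis and the charges are IAO charges, at B3LYP-D3(BJ)/def2-SVP. The breaking bond shows a bond order of 0.48 for C8-C1 at the transition state. On the imine side the analysis finds a bond order of 1.60 for C8-C9 and a bond order of 1.77 for N6-C8. On the side that becomes allene it finds a bond order of 1.79 for C4-C1 and a bond order of 1.61 for C7-C1. By this count, C8-C1 has made 49% of its change in bond order. As to the place of the saddle point on the path, the blind forecast that the transition state would be early does not hold: the transition state is central.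

The energies remain. By convention, barriers are counted from the minimum at the reactant end of the path; unless something else is named they are given in electronic energy, in the gas phase, at ωB97M-V/def2-TZVP//B3LYP-D3(BJ)/def2-SVP. The fragmentation as a whole comes with a -28.2 kcal/mol reaction energy in electronic energy between the minima at the two ends of the path at ωB97M-V/def2-TZVP//B3LYP-D3(BJ)/def2-SVP in the gas phase. The climb to the saddle point comes out as a 7.4 kcal/mol barrier in electronic energy above the minimum at the reactant end of the path at ωB97M-V/def2-TZVP//B3LYP-D3(BJ)/def2-SVP in the gas phase. The blind forecast of 5.0 kcal/mol for the barrier in electronic energy above the minimum at the reactant end of the path at ωB97M-V/def2-TZVP//B3LYP-D3(BJ)/def2-SVP in the gas phase lies 2.4 kcal/mol under the calculated value.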